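`Nc1sc(-c2ccc(Cl)cc2)c(-c2ccc(Cl)cc2)c1C(=O)[N:4]1[CH2:5][CH2:1][NH:2][CH2:3][CH2:6]1`

Across this step every bond stays in place: the thiophene with its amino group and both chlorophenyl rings, the carbonyl joining that thiophene to N4, and the ring itself all come out drawn alike at start and end. We write the molecule on the board once.

`Nc1sc(-c2ccc(Cl)cc2)c(-c2ccc(Cl)cc2)c1C(=O)[N:4]1[CH2:5][CH2:1][NH:2][CH2:3][CH2:6]1`

The moving part is the ring, C1-C5-N4-C6-C3-N2, closed by the bond from N2 back to C1. We mark N4 and N2 facing each other across it, with the methylene carbons C1 and C5 on one flank and C3 and C6 on the other. N4 carries the carbonyl, and H2 is the only substituent on N2. The step is a piperazine ring leaving its chair. H2 on N2 is axial in the starting chair. From the chair the ring goes over to a twist-boat.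

Working blind, our forecast sets N4 against N2: it takes N4 to be nearly flat, its lone pair delocalised into the amide, and reasons that this eases the torsions around C5-N4 and C6-N4 and lets the ring distort more readily than cyclohexane. It counts the ring nitrogens as removing some hydrogen eclipsing as well. It treats N2 as an ordinary pyramidal amine whose axial H2 leaves the lone pair equatorial, a slightly less favoured chair, and judges that this hardly touches the barrier and may trim the gap between end and start. It places the thiophene far from N2, acting through an amide twisted by the crowded ring and the neighbouring amino group, which weakens the flattening at N4 a little. It allows a small stabilisation in the twist form, where strain between the carbonyl and the hydrogens on C5 and C6 may ease. It pictures the transition state as a half-chair with the flattening centred on the C1 and C3 side, and it lets eclipsing there set the barrier. From these reasons it writes down its estimates for the climb and for the end.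

Now we turn to the calculation. Energies are electronic, for the gas phase, and a barrier counts from the starting minimum. OrbMol v2 is a neural network potential trained on ωB97M-V/def2-TZVPD energies and forces; only one starting conformer was followed. The path runs over a saddle point 8.1 kcal/mol above the start. The end lies 3.7 kcal/mol above the start, which leaves a barrier of 4.4 kcal/mol for the way back. We read the geometry next, the ring first and then N4. The total pucker of the ring goes from 0.52 Å in the chair to 0.55 Å at the saddle point and to 0.73 Å in the twist-boat. The total of the bond angles around N4 goes from about 360° in the chair to 360° at the saddle point and to about 360° in the twist-boat. This is the first leg of a ring inversion; the way on to the other chair was not computed. Then we hold the forecast against the calculation. The forecast of 9.8 kcal/mol for the barrier was 1.7 kcal/mol too high. The forecast of 5.4 kcal/mol for end minus start was 1.7 kcal/mol too high.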